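`CS(=O)(=O)[N:6]=[N+:1]=[N-:7].O=C(C(F)(F)F)[CH:3]=[CH2:4]`

Two bonds have to be made here, N6-C4 and N7-C3, and you can read both off the drawn reaction: `CS(=O)(=O)[N:6]=[N+:1]=[N-:7].O=C(C(F)(F)F)[CH:3]=[CH2:4]>>CS(=O)(=O)[N:6]1[N:1]=[N:7][C@@H:3](C(=O)C(F)(F)F)[CH2:4]1`. The step drawn here, read from left to right, is a 1,3-dipolar cycloaddition of an azide to an alkene. Now look at what else has to change. N6-N1 drops to a single bond, and C4-C3 drops to a single bond too. Nothing in the drawing breaks outright.

Take the left side of the arrow. In the azide `CS(=O)(=O)[N:6]=[N+:1]=[N-:7]`, the chain runs N6, N1, N7: N6 is joined to the sulfur of the methanesulfonyl group, N1 carries the formal plus charge and N7 the formal minus charge. In the alkene `[CH2:4]=[CH:3]C(=O)C(F)(F)F`, C4 is the methylene end, and C3 carries one hydrogen and the carbonyl group, whose other side holds the trifluoromethyl group. On the right you have a ring of five atoms, N6, N1, N7, C3 and C4, with the sulfonyl group still on N6 and the carbonyl group still on C3. Notice which ends meet: N6, the nitrogen with the sulfonyl group, goes to the methylene carbon C4, and N7, the terminal nitrogen, goes to C3.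

You need two conventions for what comes now. Here energies are given in electronic energy at B3LYP-D3(BJ)/def2-SVP in the gas phase and a barrier is counted from the complex of the two partners, unless something else is named. Also, by bond order is meant the Wiberg bond order in the IAO basis.

Keep your eye on N6-C4 and N7-C3. 25% of the way along the stretch of the path in which the bonds change, the electronic energy at B3LYP-D3(BJ)/def2-SVP in the gas phase lies 14.2 kcal/mol above the complex of the two partners; N6-C4 measures 2.23 Å (bond order 0.18), N7-C3 measures 2.57 Å (0.09).

Where does the transition state lie? 47% of the stretch of the path in which the bonds change lies before the transition state. And by the bond orders, how far along is it? The two forming bonds have made 38% of their change in bond order at the transition state, on average: by that measure (under 40% early, over 60% late) it is early; where it lies on the way, in per cent of the stretch, is another measure. How high does it stand? The calculation gives a barrier that comes to 18.5 kcal/mol in electronic energy above the complex of the two partners at B3LYP-D3(BJ)/def2-SVP in the gas phase, and right beside it stands a barrier that comes to 22.1 kcal/mol in electronic energy above the complex of the two partners at ωB97M-V/def2-TZVP//B3LYP-D3(BJ)/def2-SVP in the gas phase. The path runs in one stage.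

Now return to N6-C4 and N7-C3, the two bonds you started from. 97% of the way along the stretch of the path in which the bonds change, the electronic energy at B3LYP-D3(BJ)/def2-SVP in the gas phase lies 5.4 kcal/mol below the complex of the two partners; N6-C4 measures 1.51 Å (bond order 0.92), N7-C3 measures 1.69 Å (0.84). The point at 97% of that stretch is not the path's end: its energy stands 5.3 kcal/mol above the minimum at the product end of the path. Over the whole step you have a reaction energy of -10.7 kcal/mol in electronic energy between the minima at the two ends of the path at B3LYP-D3(BJ)/def2-SVP in the gas phase.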